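Two bonds have to be made in `C=C[C:8]#[N+:5][O-:9].CS(=O)(=O)[C:6]#[N:1]>>C=C[c:8]1[n:5][o:9][c:6](S(C)(=O)=O)[n:1]1`: C8-N1 and O9-C6. No bond has to be broken outright. On the left stand two separate molecules. In the first, C8 carries the vinyl group and is triple-bonded to N5, and N5 is joined to O9; N5 bears a formal plus charge and O9 a formal minus charge. In the second, C6 carries the methylsulfonyl group and is triple-bonded to N1, and neither atom bears a formal charge. The chain of C8, N5 and O9 offers its two end atoms, and the cyano group offers C6 and N1. C8 bonds to N1 and O9 bonds to C6, so a five-membered ring closes, with C8-N5, N5-O9 and N1-C6 among its bonds. On the right the methylsulfonyl group stands on the ring carbon between O9 and N1, the vinyl group stands on the ring carbon between N5 and N1, and no atom shows a formal charge.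

The step drawn here, read from left to right, is a 1,3-dipolar cycloaddition of a nitrile oxide to a cyano group.

For the numbers along the way, here the level is B3LYP-D3(BJ)/def2-SVP in the gas phase, energies are told in electronic energy and a barrier is measured from the complex of the two partners, save where something else is named. Charges are IAO charges and bond orders are Wiberg bond orders in the IAO basis.

How far apart do C8 and N1, and O9 and C6, stand near the start of the stretch in which the bonds change? 1% of the way along the stretch of the path in which the bonds change, the electronic energy at B3LYP-D3(BJ)/def2-SVP in the gas phase lies 7.6 kcal/mol above the complex of the two partners; C8-N1 measures 2.45 Å (bond order 0.06), O9-C6 measures 2.47 Å (0.07).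

Where does the transition state lie for the new bonds C8-N1 and O9-C6? The transition state is reached at 33% of the stretch of the path in which the bonds change.

Judged by C8-N1 and O9-C6, is that transition state early or late? Early or late is judged here by the bond orders: on average the two forming bonds have come 22% of their way at the transition state (early under 40%, late over 60%), which makes it early; the place on the way, in per cent of the stretch, is a second measure. Along the path the bonds change in one stage.

How high does the transition state joining C8 to N1 and O9 to C6 stand? The calculation finds a barrier that comes to 13.4 kcal/mol above the complex of the two partners, in electronic energy at B3LYP-D3(BJ)/def2-SVP in the gas phase. Beside it stands a barrier that comes to 15.8 kcal/mol above the complex of the two partners, in electronic energy at ωB97M-V/def2-TZVP//B3LYP-D3(BJ)/def2-SVP in the gas phase.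

Beyond the transition state, what do C8-N1 and O9-C6 measure, and which bond orders do they carry? 77% of the way along the stretch of the path in which the bonds change, the electronic energy at B3LYP-D3(BJ)/def2-SVP in the gas phase lies 16.5 kcal/mol below the complex of the two partners; C8-N1 measures 1.52 Å (bond order 0.99), O9-C6 measures 1.77 Å (0.72). From the point at 77% of that stretch the energy has 31.7 kcal/mol yet to fall to the minimum at the product end of the path. The step carries a -48.2 kcal/mol reaction energy between the minima at the two ends of the path, in electronic energy at B3LYP-D3(BJ)/def2-SVP in the gas phase.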